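Here is today's case, and I want you to read it from the structures alone: `O=C1CC[N+:5](=[CH2:6])[N-:2]1.C[C:9]#[C:1]C(F)F>>C[C:9]1=[C:1](C(F)F)[CH2:6][N:5]2CCC(=O)[N:2]21`. What catches the eye first? The forecaster mistook the methylene carbon C6 for the more nucleophilic end of its molecule, which in an azomethine imine is the end nitrogen, here N2. It wrongly expected this carbon, rather than N2, to carry the larger coefficient of the high-lying occupied orbital.

As drawn, from left to right, this step is a 1,3-dipolar cycloaddition of an azomethine imine to an alkyne. Partner A is `[CH2:6]=[N+:5]1CCC(=O)[N-:2]1`, which bears N2, N5 and C6, and partner B is `C[C:9]#[C:1]C(F)F`, which bears C1 and C9.

Now read the drawing with me. The five-membered ring of partner A holds N2 and N5 bonded to each other, with the carbonyl carbon attached to N2. C6 is the methylene group on N5. On partner B, C1 bears the difluoromethyl group and C9 bears the methyl group. Two bonds form, C6-C1 and N2-C9. As drawn, C6-N5 drops to a single bond, and C1-C9 goes from a triple to a double bond. A new five-membered ring closes beside the old one.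

What did the forecaster make of the other atoms? It reasoned that conjugation with the carbonyl would make N2 a poorer donor. It expected the difluoromethyl group to make C1 the more electrophilic alkyne carbon, which is probably mistaken, since such a group usually makes the far carbon, here C9, the more electrophilic one. The methyl group on C9 should be mildly donating. The forecaster concluded that C6-C1 should lead and N2-C9 should lag, with the carbon-carbon bond much shorter than the carbon-nitrogen bond at the transition state.

And how high a barrier? The forecaster judged that an internal alkyne should be a moderately sluggish partner. It expected the difluoromethyl group to be only a modest acceptor, and it expected the carbonyl to leave partner A fairly stabilized. The forecaster expected an early transition state since the alkyne carbons should stay nearly linear and the forming bonds should remain long.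

Now turn to the calculation. Along the path the bonds change in one stage, and the saddle point carries a single imaginary frequency of 321i cm-1. What moves along that coordinate? C6-C1 makes up 71% of the stretching of the two forming bonds in the imaginary mode, and N2-C9 makes up 29% of the stretching of the two forming bonds in the imaginary mode.

Take the carbon-carbon bond: the optimised structure has C6-C1 measuring 2.16 Å at the transition state. The forecast of 2.15 Å for C6-C1 proved 0.01 Å too short, which counts as a hit. Now the carbon-nitrogen bond, where the same structure has N2-C9 measuring 2.35 Å. The forecast of 2.45 Å for N2-C9 proved 0.10 Å too long, which counts as a hit. For scale, the product has C6-C1 measuring 1.52 Å at the product end of the path and N2-C9 measuring 1.39 Å.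

You also need a second scale, and here is its definition: by bond order is meant the Wiberg bond order in the IAO basis, by charge the IAO charge, at B3LYP-D3(BJ)/def2-SVP. How far have the two new bonds come? C6-C1 stands at 34% of its change in bond order at the transition state, and N2-C9 stands at 21% of its change in bond order. In bond orders, the saddle point has a bond order of 0.34 for C6-C1 and a bond order of 0.23 for N2-C9. The two drawn multiple bonds stand at a bond order of 1.40 for C6-N5 and a bond order of 2.41 for C1-C9. The two forming bonds have made 27% of their change in bond order on average, and the calculation adds a synchronicity of 0.77 at the transition state. The blind forecast that the transition state would be early holds: this is an early transition state.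

What about charge passing between the partners? Partner A has given up 0.04 e of charge at the transition state, and partner B has taken up 0.04 e of charge at the transition state.

That leaves the energies, and you need their convention. Unless something else is named, barriers are counted from the complex of the two partners and given in electronic energy with zero-point energy, in the gas phase, at ωB97M-V/def2-TZVP//B3LYP-D3(BJ)/def2-SVP. Over the whole step, the calculation gives a reaction energy of -47.9 kcal/mol between the minima at the two ends of the path, in electronic energy with zero-point energy at ωB97M-V/def2-TZVP//B3LYP-D3(BJ)/def2-SVP in the gas phase. And the climb to the saddle point? It is a barrier that comes to 17.1 kcal/mol above the complex of the two partners, in electronic energy with zero-point energy at ωB97M-V/def2-TZVP//B3LYP-D3(BJ)/def2-SVP in the gas phase. The blind forecast of 18.0 kcal/mol for the barrier in electronic energy with zero-point energy above the complex of the two partners at ωB97M-V/def2-TZVP//B3LYP-D3(BJ)/def2-SVP in the gas phase proved 0.9 kcal/mol too high, which counts as a hit.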